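`CC(=O)c1ccccc1-[c:2]1[n:4][n:3][n:1](C)[n:9]1`

C2-N4 and N1-N3 are the two bonds to be broken in `CC(=O)c1ccccc1-[c:2]1[n:4][n:3][n:1](C)[n:9]1>>CC(=O)c1ccccc1[C:2]#[N+:9][N-:1]C.[N:4]#[N:3]`, and C2-N9 and N3-N4 are the two bonds that remain and change their order. The reactant, `CC(=O)c1ccccc1-[c:2]1[n:4][n:3][n:1](C)[n:9]1`, is a tetrazole: a five-membered ring of one carbon and four nitrogens, running C2, N4, N3, N1, N9 and back to C2. The products are `C[N-:1][N+:9]#[C:2]c1ccccc1C(C)=O` and `[N:4]#[N:3]`. The step drawn here, read from left to right, is a loss of dinitrogen from a 2,5-disubstituted tetrazole to a nitrile imine. Going round the ring, the atoms N3 and N4 stand side by side between the two bonds that break. These two atoms make up the product dinitrogen, drawn with a triple bond. The other arc of the ring, C2, N9 and N1, stays connected and opens into a chain of three atoms. In that chain C2 is drawn with a triple bond to N9 and N9 with a single bond to N1, and the formal charges are plus on N9 and minus on N1. The tetrazole as drawn carries no formal charge, and neither does dinitrogen; the nitrile imine has its two opposite charges on adjacent nitrogens and is neutral overall. Two of the reacting atoms bear groups. N1 bears a methyl group, which stays on N1 in the product, on the nitrogen with the negative formal charge. C2 bears a benzene ring, joined through a carbon-carbon bond that the step leaves untouched. The ring carbon next to the one attached to C2 carries an acetyl group, and this group appears unchanged in the product, with none of its atoms labelled. N3, N4 and N9 bear no substituent. In the ring, N1 stands between N3 and N9, and C2 stands between N4 and N9. Each of the two atoms with a group therefore loses one ring neighbour and keeps N9 as the other, and one molecule gives two.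

A bond's progress is the share made of its change in Wiberg bond order from end to end of the path; the energies, electronic, in the gas phase, at B3LYP-D3(BJ)/def2-SVP, count from the minimum at the reactant end of the path. 42.7 kcal/mol is the barrier, +16.6 kcal/mol the reaction energy. The saddle point in numbers: C2-N4 1.79 Å (bond order 0.54) and N1-N3 2.11 Å (bond order 0.35). The 215 steps of its class, computed alike, have a median of 68% for how far the two breaking bonds have come at the saddle point, and eight of ten lie between 67% and 70%; here it is 66% on the mean: this step lies at the lower edge of that span, within a point of its end. These steps split at their median reaction energy, +18.9 kcal/mol: the less uphill half has its saddle points at a median of 68%, the other half at 68%: within a point of each other: in this class the two halves do not part; this step is of the less uphill half. Beside two other classes computed alike, from the most downhill on, each with its median reaction energy and the median of how far the bonds have come at its saddle points: a 1,3-dipolar cycloaddition of a nitrile oxide to an alkene, 1,474 steps: -34.6 kcal/mol, 26%; a 1,3-shift of boron from carbon to oxygen in an alpha-boryl ketone, 32 steps: -14.0 kcal/mol, 52%; this step's class, 215 steps: +18.9 kcal/mol, 68%. Eight of ten or more of the steps of this step's class keep within 2 points of its median; allow for as much on a next step of the class. At the more reliable ωB97M-V/def2-TZVP the median reaction energy for the 1,3-dipolar cycloaddition of a nitrile oxide to an alkene would be about -45 kcal/mol in place of -34.6 kcal/mol.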